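What changes in the step `C[CH:4]=[O:9].O=[CH:6][CH2:7][OH:5]>>C[CH:4]([OH:9])[CH2:7][O:5][CH:6]=O`, and what correction does its barrier take between two kinds of energy?

Six reacting atoms make up the ring in which the bonds change at the saddle point: C4, C7, C6, O5, H5 and O9, in that sequence around it. The bonds that change in this step: a carbon-carbon bond forms, a carbon-oxygen bond forms, a hydrogen-oxygen bond forms, a carbon-carbon bond breaks, a hydrogen-oxygen bond breaks and a carbon-oxygen double bond becomes a single bond; the members of its class, steps that start from two molecules, drawn from a public data set and recomputed here, share this pattern. For the class it counts which bonds change and which of them share an atom, nothing else in the molecules; no member has more than 10 non-hydrogen atoms.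

Now let us take the drawing patiently, one molecule at a time. One molecule is acetaldehyde. Its carbonyl carbon C4 carries a methyl group and a hydrogen atom and is double-bonded to O9. The other molecule is glycolaldehyde. Its aldehyde carbon C6 carries a hydrogen atom and a double-bonded oxygen atom, and it is joined to the methylene carbon C7. C7 also carries the hydroxyl group, whose oxygen is O5 and whose hydrogen is H5.

Between the two molecules, C4-C7 forms, joining the carbonyl carbon of acetaldehyde to the methylene carbon of glycolaldehyde. Within glycolaldehyde, C7-C6 breaks and C6-O5 forms. O5-H5 breaks, and O9-H5 forms, linking the hydroxyl hydrogen to the acetaldehyde oxygen. C4-O9 drops to a single bond.

The product is a formate ester: C4 now bears a hydroxyl group, and O5 now bears the formyl carbon C6 as its ester link.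

In this class two molecules meet at the saddle point; its barriers here are measured from the separated molecules, at B3LYP-D3(BJ)/def2-SVP, on that level's own geometries and harmonic frequencies, each gas ideal at 1 atm, 298.15 K. To reach a free energy of activation the electronic barrier is corrected for zero-point energy, for thermal enthalpy and, through minus the temperature times its change, for entropy. A correction of +10.9 kcal/mol leads from this step's barrier of 65.8 kcal/mol in electronic energy to 76.7 kcal/mol in free energy. +12.7 kcal/mol is the entropy term by itself: where two molecules moved and turned freely, one unit does so at the saddle point, and the rest has become vibration. Counted over 33 of the class's steps, the correction has a median of +10.9 kcal/mol; the middle four fifths reach from +9.7 kcal/mol to +11.7 kcal/mol; the step told here lies inside that range. With 10.9 kcal/mol added, the electronic barrier met the barrier in free energy within 1.2 kcal/mol in at least four of five counted steps; the same serves for a further step of the class. Here: 65.8 kcal/mol plus 10.9 kcal/mol makes 76.7 kcal/mol, against 76.7 kcal/mol computed: 0.0 kcal/mol apart, inside the margin.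

How often such an estimate holds was counted on some computed cases of the class; for further cases it may hold less often.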